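`C[C:1](=[O:3])[C@@:4](C1OCCO1)([O-:5])[CH:6]1OCCO1`

Before anything can be estimated, what stands on the reacting atoms? Two identical rings hang on this anion, each five-membered and holding two oxygens. C1 carries a methyl group and a double bond to O3. Its neighbour C4 carries the negatively charged O5 and both rings, one of them joined through C6. Drawn in full, the step is `C[C:1](=[O:3])[C@@:4](C1OCCO1)([O-:5])[CH:6]1OCCO1>>C[C@@:1]([O-:3])([C:4](C1OCCO1)=[O:5])[CH:6]1OCCO1`. As drawn, from left to right, this step is an alpha-ketol rearrangement of an alkoxide, a carbon group passing from the carbinol carbon to the carbonyl carbon.

What has to change? C6-C1 forms and C4-C6 breaks. O5-C4 rises to a double bond, and C1-O3 drops to a single bond. In the product the charge stands on O3.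

What should such a shift cost? The forecaster pictured C6 bridging C1 and C4 at the transition state. The forecaster reasoned that C6 would be a reluctant migrator, on the mistaken premise that its two ring oxygens should make it slow to carry partial positive character, when on balance such oxygens stabilize positive charge on their carbon. It reasoned that the same oxygens could lend lone-pair density to the bridging centre. The forecaster thought the medium would solvate the localized alkoxide of the reactant better than the shared charge of the bridged structure. That should raise the barrier somewhat.

And where should the step end? The forecaster reasoned that the charge would lose the inductive stabilization of two rings on passing to a carbon with one ring and a methyl group. It expected a gain from spreading the two rings over two carbons. It expected a slight penalty for a ketone next to a ring carbon. The forecaster concluded that these effects would largely cancel and leave the step slightly downhill.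

What must be fixed before any energy means something? What follows is electronic energy at ωB97M-V/def2-TZVP on geometries from B3LYP-D3(BJ)/ma-def2-SVP (with p functions on hydrogen) in a conductor-like polarizable continuum model of water wherever nothing else is named, with each barrier counted from the reactant at its lowest located minimum; the geometries were optimised in that medium too.

How high, then, is the saddle point? The calculation arrives at a barrier in electronic energy above the reactant at its lowest located minimum at ωB97M-V/def2-TZVP//B3LYP-D3(BJ)/ma-def2-SVP (with p functions on hydrogen) in a conductor-like polarizable continuum model of water that comes to 28.8 kcal/mol. On the height of that saddle point, the blind forecast of 20.0 kcal/mol for the barrier in electronic energy above the reactant at its lowest located minimum at ωB97M-V/def2-TZVP//B3LYP-D3(BJ)/ma-def2-SVP (with p functions on hydrogen) in a conductor-like polarizable continuum model of water lies 8.8 kcal/mol under the calculated value.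

Is a bare electronic number enough? Zero-point energy is the vibrational energy that a molecule keeps even in its lowest state. Once it is included, the calculation has a barrier in electronic energy with zero-point energy above the reactant at its lowest located minimum at ωB97M-V/def2-TZVP//B3LYP-D3(BJ)/ma-def2-SVP (with p functions on hydrogen) in a conductor-like polarizable continuum model of water that comes to 27.8 kcal/mol.

What does enthalpy do? Going from electronic energy to enthalpy at B3LYP-D3(BJ)/ma-def2-SVP (with p functions on hydrogen) in a conductor-like polarizable continuum model of water lowers the barrier, counted from the reactant at its lowest located minimum, by 1.2 kcal/mol. For the enthalpy itself, the figure is a barrier in enthalpy above the reactant at its lowest located minimum at ωB97M-V/def2-TZVP//B3LYP-D3(BJ)/ma-def2-SVP (with p functions on hydrogen) in a conductor-like polarizable continuum model of water that comes to 27.6 kcal/mol.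

And once free energy comes in? The harmonic treatment yields a barrier in free energy (harmonic, 1 atm) above the reactant at its lowest located minimum at ωB97M-V/def2-TZVP//B3LYP-D3(BJ)/ma-def2-SVP (with p functions on hydrogen) in a conductor-like polarizable continuum model of water that comes to 28.5 kcal/mol.

How much hangs on the low modes? Their separate treatment brings a barrier in free energy (low modes after Grimme, 1 atm) above the reactant at its lowest located minimum at ωB97M-V/def2-TZVP//B3LYP-D3(BJ)/ma-def2-SVP (with p functions on hydrogen) in a conductor-like polarizable continuum model of water that comes to 28.1 kcal/mol.

Does the standard state matter? With the other standard state, the harmonic treatment has a barrier in free energy (harmonic, 1 M) above the reactant at its lowest located minimum at ωB97M-V/def2-TZVP//B3LYP-D3(BJ)/ma-def2-SVP (with p functions on hydrogen) in a conductor-like polarizable continuum model of water that comes to 28.5 kcal/mol. The treatment of low modes there has a barrier in free energy (low modes after Grimme, 1 M) above the reactant at its lowest located minimum at ωB97M-V/def2-TZVP//B3LYP-D3(BJ)/ma-def2-SVP (with p functions on hydrogen) in a conductor-like polarizable continuum model of water that comes to 28.1 kcal/mol.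

Where does the step lead? The path closes on a reaction energy in electronic energy between the minima at the two ends of the path at ωB97M-V/def2-TZVP//B3LYP-D3(BJ)/ma-def2-SVP (with p functions on hydrogen) in a conductor-like polarizable continuum model of water that comes to 3.0 kcal/mol. The optimisation itself has a reaction energy in electronic energy between the minima at the two ends of the path at B3LYP-D3(BJ)/ma-def2-SVP (with p functions on hydrogen) in a conductor-like polarizable continuum model of water that comes to 0.9 kcal/mol. Another count yields a reaction energy in electronic energy between the separate, relaxed molecules of the two sides at ωB97M-V/def2-TZVP//B3LYP-D3(BJ)/ma-def2-SVP (with p functions on hydrogen) in a conductor-like polarizable continuum model of water that comes to 4.4 kcal/mol. The blind forecast of -2.0 kcal/mol for the reaction energy in electronic energy between the separate, relaxed molecules of the two sides at ωB97M-V/def2-TZVP//B3LYP-D3(BJ)/ma-def2-SVP (with p functions on hydrogen) in a conductor-like polarizable continuum model of water lies 6.4 kcal/mol under the calculated value.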